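Question: for the step `C/[CH:5]=[CH:4]/C#N.O=[N+]([O-])c1ccc([C:9](=[O:8])[O:10][OH:1])cc1>>C[C@H:5]1[C@H:4](C#N)[O:1]1.O=[N+]([O-])c1ccc([C:9]([OH:8])=[O:10])cc1`, what barrier and what reaction energy does each of five levels of theory give?

Three bonds have to form, C5-O1, C4-O1 and H1-O8, and two have to break, O1-H1 and O1-O10. O1 starts out in the peroxy unit of the peracid, bonded to O10 and carrying H1. In the drawn product it is bonded to both C5 and C4, which closes a three-membered ring. H1 ends up on O8, drawn as the carbonyl oxygen of the peracid. C5-C4 drops to a single bond. O10-C9 rises to a double bond and C9-O8 drops to a single bond, so the acid group of the product has O10 as its carbonyl oxygen. The nitro group and the cyano group are drawn unchanged on both sides. The step drawn here, read from left to right, is an epoxidation of an alkene by a peracid (the Prilezhaev reaction).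

The saddle point and the minima on both sides were optimised at B3LYP-D3(BJ)/def2-SVP; every other level in this answer is a single point on those same structures. Two things are open. How high is the saddle point at the level of its own geometry, and what is the reaction energy there? And what does each other level give for the same structures?

Unless the sentence names something else, read every energy as electronic energy at B3LYP-D3(BJ)/def2-SVP in the gas phase and every barrier as measured from the separated molecules. For the geometry's own level the calculation finds a barrier of 14.6 kcal/mol at B3LYP-D3(BJ)/def2-SVP in the gas phase, in electronic energy, above the separated molecules. From the alkene and the peracid to the two products, the step comes to a reaction energy of -44.6 kcal/mol at B3LYP-D3(BJ)/def2-SVP in the gas phase, in electronic energy, between the separate, relaxed molecules of the two sides.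

The basis set is the first thing to change, and that change alone leads to a barrier of 13.1 kcal/mol at B3LYP-D3(BJ)/6-31G(d)//B3LYP-D3(BJ)/def2-SVP in the gas phase, in electronic energy, above the separated molecules. The step itself stands at a reaction energy of -42.6 kcal/mol at B3LYP-D3(BJ)/6-31G(d)//B3LYP-D3(BJ)/def2-SVP in the gas phase, in electronic energy, between the separate, relaxed molecules of the two sides. From B3LYP-D3(BJ)/def2-SVP to B3LYP-D3(BJ)/6-31G(d)//B3LYP-D3(BJ)/def2-SVP the barrier, counted from the separated molecules, falls by 1.5 kcal/mol; both barriers are in electronic energy in the gas phase.

The next level keeps that basis set, with the dispersion term taken off. Here the calculation reaches a barrier of 17.0 kcal/mol at B3LYP/6-31G(d)//B3LYP-D3(BJ)/def2-SVP in the gas phase, in electronic energy, above the separated molecules. For the whole step this level yields a reaction energy of -42.8 kcal/mol at B3LYP/6-31G(d)//B3LYP-D3(BJ)/def2-SVP in the gas phase, in electronic energy, between the separate, relaxed molecules of the two sides. From B3LYP-D3(BJ)/def2-SVP to B3LYP/6-31G(d)//B3LYP-D3(BJ)/def2-SVP the barrier, counted from the separated molecules, rises by 2.4 kcal/mol; both barriers are in electronic energy in the gas phase.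

Two further functionals remain, and they share one basis set. The first of them yields a barrier of 30.9 kcal/mol at M06-2X/def2-TZVP//B3LYP-D3(BJ)/def2-SVP in the gas phase, in electronic energy, above the separated molecules. Its figure for the step is a reaction energy of -50.0 kcal/mol at M06-2X/def2-TZVP//B3LYP-D3(BJ)/def2-SVP in the gas phase, in electronic energy, between the separate, relaxed molecules of the two sides. From B3LYP-D3(BJ)/def2-SVP to M06-2X/def2-TZVP//B3LYP-D3(BJ)/def2-SVP the barrier, counted from the separated molecules, rises by 16.3 kcal/mol; both barriers are in electronic energy in the gas phase.

The second of them yields a barrier of 19.8 kcal/mol at PBE0-D3(BJ)/def2-TZVP//B3LYP-D3(BJ)/def2-SVP in the gas phase, in electronic energy, above the separated molecules. Its figure for the step is a reaction energy of -47.1 kcal/mol at PBE0-D3(BJ)/def2-TZVP//B3LYP-D3(BJ)/def2-SVP in the gas phase, in electronic energy, between the separate, relaxed molecules of the two sides. From B3LYP-D3(BJ)/def2-SVP to PBE0-D3(BJ)/def2-TZVP//B3LYP-D3(BJ)/def2-SVP the barrier, counted from the separated molecules, rises by 5.2 kcal/mol; both barriers are in electronic energy in the gas phase. Outside that comparison, ωB97M-V/def2-TZVP, which benchmarks usually find more accurate, gives this step a barrier of 26.9 kcal/mol on the same geometries. ωB97M-V/def2-TZVP also gives this step a reaction energy of -47.1 kcal/mol, though there it is not clearly the better level.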